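Look at the reactant in front of you, `C[C@@:2]1(C2OCCO2)[CH2:5][O:7][C:1]1=O`: a four-membered ring with a carbonyl group in it. C2 carries a methyl group and a cyclic acetal group, and it is bonded to C5 and to the carbonyl carbon C1. C5 is a plain methylene, and O7 links C5 to C1.

What can this ring do? You can cut it along either pair of opposite bonds, and that gives you two paths from the same start.

In the loss of carbon dioxide, C2-C1 and C5-O7 break. C2-C5 rises to a double bond, and O7-C1 rises to a double bond. The products are `C=C(C)C1OCCO1` and `O=C=O`.

In the loss of a ketene, the other pair goes: C2-C5 and O7-C1 break. C2-C1 rises to a double bond, and C5-O7 rises to a double bond. Here the products are the ketene `C[C:2](=[C:1]=O)C1OCCO1` and formaldehyde, `C=O`. On both paths C2 keeps its methyl group and its cyclic acetal group.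

What might you say from the drawings alone? The forecaster reasoned that an alkene and carbon dioxide would be a very stable pair of products. The forecaster expected that step to be strongly downhill. The forecaster reasoned that a ketene and formaldehyde would be far less stable, and that this fragmentation would be roughly thermoneutral or uphill. It reasoned that breaking the carbon-carbon bond C2-C5 would cost more than breaking the carbon-oxygen bond at C5. The forecaster expected that the carbon dioxide barrier would lie clearly below the ketene barrier, and it guessed a size for the gap.

Unless something else is named, an energy here is an electronic energy at ωB97M-V/def2-TZVP on geometries from B3LYP-D3(BJ)/def2-SVP in the gas phase, and a barrier is counted from the reactant at its lowest located minimum. As for the two barriers, the blind forecast that the loss of carbon dioxide path would have the lower barrier holds: the barrier in electronic energy above the reactant at its lowest located minimum at ωB97M-V/def2-TZVP//B3LYP-D3(BJ)/def2-SVP in the gas phase on the loss of carbon dioxide path, 45.3 kcal/mol, is lower than that on the loss of a ketene path, 63.2 kcal/mol. The blind forecast of 10.0 kcal/mol for the gap by which the loss of carbon dioxide path would lie below the other, both barriers taken in electronic energy above the reactant at its lowest located minimum at ωB97M-V/def2-TZVP//B3LYP-D3(BJ)/def2-SVP in the gas phase, came out 7.9 kcal/mol too small.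

What do the two saddle points look like? Bond orders are Wiberg bond orders in the IAO basis and charges are IAO charges, at B3LYP-D3(BJ)/def2-SVP. The optimised structure on the carbon dioxide side has lengths of 1.83 Å for C2-C1 and 2.09 Å for C5-O7 at the transition state of the loss of carbon dioxide path. How far along is that structure? The transition state of the loss of carbon dioxide path is central, and at the transition state of the loss of carbon dioxide path, C2-C1 is less advanced than C5-O7.

Now turn to the other route. Here the calculation finds lengths of 2.19 Å for C2-C5 and 1.96 Å for O7-C1 at the transition state of the loss of a ketene path. The transition state of the loss of a ketene path is late.

Where does that leave the pair? The loss of carbon dioxide path is favoured over the loss of a ketene path, of the paths computed. In numbers, the barrier in electronic energy above the reactant at its lowest located minimum at ωB97M-V/def2-TZVP//B3LYP-D3(BJ)/def2-SVP in the gas phase of the loss of carbon dioxide path lies 17.9 kcal/mol below that of the loss of a ketene path. For comparison, the barrier in electronic energy above the reactant at its lowest located minimum at B3LYP-D3(BJ)/def2-SVP in the gas phase on the loss of a ketene path, 59.8 kcal/mol, is higher than that on the loss of carbon dioxide path, 41.8 kcal/mol. And the two product sides? The reaction energy in electronic energy between the separate, relaxed molecules of the two sides at ωB97M-V/def2-TZVP//B3LYP-D3(BJ)/def2-SVP in the gas phase on the loss of carbon dioxide path, -8.5 kcal/mol, is lower than that on the loss of a ketene path, 40.5 kcal/mol.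

What sets the two transition states apart? Walk around the ring and read the charges atom by atom. Start at the carbon that carries the methyl group: the charge on C2 at the transition state of the loss of carbon dioxide path, -0.09 e, is more positive than that at the transition state of the loss of a ketene path, -0.13 e. Move on to the methylene carbon, and you find that the charge on C5 at the transition state of the loss of carbon dioxide path, -0.03 e, is more negative than that at the transition state of the loss of a ketene path, 0.10 e. On O7 you meet a charge of -0.48 e on O7 at the transition state of the loss of carbon dioxide path and a charge of -0.46 e on O7 at the transition state of the loss of a ketene path. At the carbonyl carbon, the charge on C1 at the transition state of the loss of carbon dioxide path, 0.59 e, is more positive than that at the transition state of the loss of a ketene path, 0.47 e.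

Does the charge on C1 at the transition state go along with the barrier in this pair?

In this pair the lower barrier in electronic energy above the reactant at its lowest located minimum at ωB97M-V/def2-TZVP//B3LYP-D3(BJ)/def2-SVP in the gas phase goes with the more positive charge on C1 at the transition state.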